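`CC(C)/[CH:6]=[S+:3]/[O-:8].C[C:7](C)=[CH:9]CC#N>>CC(C)[C@@H:6]1[S:3][O:8][C@H:9](CC#N)[C:7]1(C)C`

`CC(C)/[CH:6]=[S+:3]/[O-:8].C[C:7](C)=[CH:9]C=O>>CC(C)[C@@H:6]1[S:3][O:8][C@H:9](C=O)[C:7]1(C)C`

Read from left to right, both reactions drawn here are of one class: each is a 1,3-dipolar cycloaddition of a sulfine (a thiocarbonyl oxide) to an alkene.

The one change between the two structures lies in the group on C9: the cyanomethyl member carries a cyanomethyl group there, the formyl member a formyl group. The dipole is the same sulfine in both reactions. Its carbon C6 bears an isopropyl group and one hydrogen and is double-bonded to S3, which holds a positive formal charge and is bonded in turn to O8, which holds a negative one. The alkene has C7, bearing two methyl groups, double-bonded to C9, which bears one hydrogen and the varied group. In both members two new bonds form, C6-C7 and O8-C9, and no bond breaks outright; C6-S3 drops to a single bond, and C7-C9 drops to a single bond. The varied group sits directly on C9, an atom that gains a bond to O8. In the formyl member the carbonyl carbon is bonded to C9; in the cyanomethyl member a methylene carbon stands between C9 and the cyano group. Each product is a neutral saturated five-membered ring, running C6, S3, O8, C9, C7, with the isopropyl group on C6, two methyl groups on C7 and the varied group on C9.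

One set of geometries, from B3LYP-D3(BJ)/def2-SVP, serves both kinds of energy, and the harmonic frequencies come from there too; at 1.0 kcal/mol or less a gap counts as too close to call; the barriers are told at B3LYP-D3(BJ)/def2-SVP, in the gas phase, all of them; the two barriers have one kind of zero: the separated molecules; for the free energies every molecule counts as an ideal gas at 1 atm and 298.15 K; two freely moving molecules have become one body at the saddle point, which trades translation and rotation for vibration, and the free energy counts this trade where the electronic energy does not.

The barriers in electronic energy are 8.4 kcal/mol for the cyanomethyl member and 12.5 kcal/mol for the formyl member; between the two lies a gap of 4.1 kcal/mol, the cyanomethyl member being the lower.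

For the cyanomethyl member the barrier in free energy is 24.8 kcal/mol, for the formyl member it is 28.2 kcal/mol: the cyanomethyl member has the lower one, by 3.4 kcal/mol.

Between electronic energy and free energy the two barriers move by +16.4 kcal/mol (the cyanomethyl member) and +15.7 kcal/mol (the formyl member): the gap (the formyl member's barrier less the cyanomethyl member's) goes from +4.1 kcal/mol to +3.4 kcal/mol and so moves by 0.7 kcal/mol.

Among 436 counted pairs that 356 reactions of the class form, the sizes of the moves have these medians: 14.8 kcal/mol for a barrier, 0.4 kcal/mol for a gap; for eight of ten gaps the move is 0.8 kcal/mol or less; 297 of the pairs have a gap that is called in electronic energy: in free energy the order is kept in 245 of these, turned round in none and too close to call in 52; this pair is one of those counted.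

Where a further pair of the class comes in, the estimate of the gap in free energy is the gap in electronic energy, to within 0.8 kcal/mol in eight cases of ten; against a gap's 0.4 kcal/mol, a barrier's own median move is 14.8 kcal/mol: twice as much or more; these numbers are on the change of the kind of energy alone, not on how true the harmonic treatment is.

With 0.7 kcal/mol, the move of this pair's gap lies within the 0.8 kcal/mol that eight of ten keep; the pair's order holds: the cyanomethyl member has the lower barrier in electronic energy and in free energy.

How often such an estimate holds was counted on some computed cases of the class; for further cases it may hold less often.

A basis as small as def2-SVP describes oxidised sulfur poorly. On the same geometries the more reliable ωB97M-V/def2-TZVP gives electronic barriers of 20.1 kcal/mol for the cyanomethyl member and 23.0 kcal/mol for the formyl member.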